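All right, we begin at the reactant end of the path, with the two molecules on the board and every bond as drawn: `[H]/[N:3]=[CH:1]\N.O=[CH:2][NH2:5]>>N[CH:1]([NH:3][CH:2]=O)[NH2:5]`. Let us read the left side. In `[H]/[N:3]=[CH:1]\N` the carbon C1 carries an amino group and a double bond to N3, and N3 carries one hydrogen. In `O=[CH:2][NH2:5]` the carbon C2 carries the oxygen of a carbonyl group and a single bond to N5, an amino nitrogen with two hydrogens. Now the right side, `N[CH:1]([NH:3][CH:2]=O)[NH2:5]`. C1 has three nitrogens on it: its original amino group, N3 and N5. N3 now holds C2, and C2 keeps its oxygen. Let us count hydrogens as well: N3 has one on both sides and N5 has two on both sides, so N5 goes from C2 to C1 with both of its hydrogens.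

The list of changes can be read straight off the drawing. C1-N5 forms. N3-C2 forms. N5-C2 breaks. C1-N3 drops to a single bond. The reacting atoms C1, N3, C2 and N5 form a ring of four atoms at the transition state.

Three questions stay open for us. How high is the top of the climb? Where on the path does the transition state lie? And do the bonds change together or one after the other?

We walk the path now, with two conventions on the board. Unless something else is named, an energy here is an electronic energy at B3LYP-D3(BJ)/def2-SVP in the gas phase, and a barrier is counted from the complex of the two partners. The bond orders are of Wiberg's kind, in the IAO basis.

Our attention goes to the stretch of the path in which the bonds change. We stop near its start and look at three pairs of atoms: C1 and N5, N3 and C2, and the bonded pair N5 and C2. 2% into the stretch of the path in which the bonds change, the electronic energy at B3LYP-D3(BJ)/def2-SVP in the gas phase stands at 17.0 kcal/mol above the complex of the two partners; C1-N5 is 2.69 Å long (bond order 0.01), N3-C2 is 2.39 Å long (0.06), N5-C2 is 1.38 Å long (1.17).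

Next we look for the top of the climb. The climb comes out as a barrier of 53.1 kcal/mol in electronic energy above the complex of the two partners at B3LYP-D3(BJ)/def2-SVP in the gas phase. Beside it stands a barrier of 51.8 kcal/mol in electronic energy above the complex of the two partners at ωB97M-V/def2-TZVP//B3LYP-D3(BJ)/def2-SVP in the gas phase. And where does this saddle point lie? The transition state comes at 50% of the stretch of the path in which the bonds change, and judged by how far the bond changes have come, the transition state is central.

How does the path run as a whole? The path runs in one stage. N5 stands in two of the changing bonds, C1-N5 and N5-C2. How do those two run against each other? Along the path C1-N5 and N5-C2 change together. And where in the stretch does each of the three bonds pass the middle of its change? N3-C2 is half changed at 41% of the stretch of the path in which the bonds change, C1-N5 is half changed at 52% of that stretch, and N5-C2 is half changed at 53% of that stretch.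

Now we go to the close of the stretch and look once more at the same three pairs of atoms. 99% into the stretch of the path in which the bonds change, the electronic energy at B3LYP-D3(BJ)/def2-SVP in the gas phase stands at 16.4 kcal/mol above the complex of the two partners; C1-N5 is 1.46 Å long (bond order 1.00), N3-C2 is 1.41 Å long (1.08), N5-C2 is 2.40 Å long (0.05). At 99% of that stretch the path is not yet at its end: the energy there lies 14.7 kcal/mol above the minimum at the product end of the path. The calculation gives a reaction energy of 1.7 kcal/mol in electronic energy between the minima at the two ends of the path at B3LYP-D3(BJ)/def2-SVP in the gas phase.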